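`C/[CH:3]=[C:1](\N)[CH:7]=[CH2:8]`

Notes to self: an amino group on C1, a methyl group on C3, a bare methylene end at C8, and C7 with one hydrogen, all in the drawing `C/[CH:3]=[C:1](\N)[CH:7]=[CH2:8]>>C[C@H:3]1[CH2:8][CH:7]=[C:1]1N`.

This step is classed by the bonds that change in it: a carbon-carbon bond forms, a carbon-carbon single bond becomes a double bond and two carbon-carbon double bonds become single bonds; the other members are steps that start from one molecule, taken from a public data set and computed anew, that share this pattern.

The sorting looks at the changing bonds and at which of them share an atom, at nothing beyond in the molecule; the members hold up to 10 non-hydrogen atoms.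

The reactant is an open-chain conjugated diene: the carbons run C3, C1, C7, C8, with double bonds C1-C3 and C7-C8 joined by the single bond C1-C7. C3 is one end of the diene and carries the methyl group and one hydrogen. C8 is the other end, a methylene. C1 is an inner carbon and holds the amino group directly, so the nitrogen sits on a reacting atom. The methyl group sits on a reacting atom too, at the diene terminus. The two ends of the chain are the atoms to join: C3-C8 forms. C1-C3 drops to a single bond. C7-C8 drops to a single bond. C1-C7 rises to a double bond. What is new in the product is a four-membered carbon ring, a cyclobutene: C3 is now a stereocentre bearing methyl and hydrogen, C8 a ring methylene, and C1 carries the amino group on the ring double bond, with C7 as its partner.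

Electronic energies in the gas phase, barriers from the minimum at the reactant end of the path; both levels on geometries from B3LYP-D3(BJ)/def2-SVP.

From B3LYP/def2-SVP to B3LYP-D3(BJ)/def2-SVP this step's barrier goes from 40.8 kcal/mol to 40.4 kcal/mol: by -0.4 kcal/mol.

The class's own record, 388 steps computed alike: a median move of -0.5 kcal/mol, eight of ten from -1.2 kcal/mol to +0.1 kcal/mol: this step lies inside that span.

The class's median move is small, -0.5 kcal/mol, so it is the allowance that counts; the barrier at B3LYP-D3(BJ)/def2-SVP of a next step computed alike is estimated by its barrier at B3LYP/def2-SVP with the class's median added, give or take 0.7 kcal/mol: in the class itself that held for eight of ten or more of the steps.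

With nothing added this step's barriers at B3LYP/def2-SVP and at B3LYP-D3(BJ)/def2-SVP lie 0.4 kcal/mol apart; once the median is added the distance is 0.1 kcal/mol (the sum: 40.3 kcal/mol): within the allowance.

This step belongs to the 388 steps counted.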